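`N/[CH:1]=[CH:7]/[C:5](O)=[O:9]`

The new bond C1-O9 and the three bonds whose order changes, C7-C1, C5-C7 and C5-O9, belong to the reaction `N/[CH:1]=[CH:7]/[C:5](O)=[O:9]>>N[C@H:1]1[O:9][C:5](O)=[CH:7]1`. The bonds that change in this step: a carbon-oxygen bond forms, a carbon-carbon single bond becomes a double bond, a carbon-carbon double bond becomes a single bond and a carbon-oxygen double bond becomes a single bond; the members of its class, steps that start from one molecule, drawn from a public data set and recomputed here, share this pattern. In the steps of one class the same bonds change and the same ones share an atom; the members have at most 9 non-hydrogen atoms. The reactant is beta-aminoacrylic acid, an open chain of three carbons with the amino group and the carboxylic acid group trans across the double bond C7-C1. C1 carries the amino nitrogen and one hydrogen. C7 carries one hydrogen and is joined to C5, the acid carbon, which bears a hydroxy group and the carbonyl oxygen O9. Along the chain, O9 stands three bonds from C1, through C5 and C7. The carbonyl oxygen O9 bonds to C1, the carbon with the amino group, and C1-O9 forms. In the same step C7-C1 drops to a single bond, C5-C7 rises to a double bond and C5-O9 drops to a single bond. At the saddle point the reacting atoms form a ring of four atoms. The product, an isomer of the reactant, is an oxete, a four-membered ring closed by the new bond from C1 to O9. C1 is now a saturated stereocentre bearing the amino group, one hydrogen, O9 and C7, and the ring double bond joins C7, with its hydrogen, to C5, with its hydroxy group. The geometries come from B3LYP-D3(BJ)/def2-SVP; the barriers, electronic energies in the gas phase, count from the minimum at the reactant end of the path. 42.9 kcal/mol at M06-2X/def2-TZVP, 41.1 kcal/mol at ωB97M-V/def2-TZVP: this step's barrier moves by -1.8 kcal/mol between the two. The class's own record, 123 steps computed alike: a median move of -2.5 kcal/mol, eight of ten from -3.0 kcal/mol to -2.0 kcal/mol: this step lies over the upper end of that span. Take the barrier at M06-2X/def2-TZVP of a next step computed alike and add the median of its class; the barrier at ωB97M-V/def2-TZVP should lie within 0.5 kcal/mol of that: eight of ten or more of the counted steps lay inside. With nothing added this step's barriers at M06-2X/def2-TZVP and at ωB97M-V/def2-TZVP lie 1.8 kcal/mol apart; adding the median gives 40.4 kcal/mol and leaves 0.7 kcal/mol: outside the allowance. This step is itself among the 123 steps counted.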